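What barrier and what transition state belong to the rearrangement `C[O:7][CH2:5]/[N:3]=[CH:6]\C=O>>C[O:7][CH:6](C=O)[N:3]=[CH2:5]`?

The forecaster thought of a four-centred shift of the methoxy group across the carbon-nitrogen-carbon unit as soon as it saw the structures. As drawn, C5 carries O7 and is joined to N3, and N3 is double-bonded to C6, which carries the formyl group. In the product, C6 carries O7, the formyl group and N3, and N3 is double-bonded to the methylene end C5. C5-O7 breaks and C6-O7 forms, while C6-N3 drops to a single bond and C5-N3 rises to a double bond.

The forecaster pictured the two carbon-oxygen bonds as roughly coplanar with N3. It reasoned that an in-plane lone pair on O7 would build the new bond while the old one dissolved. The forecaster judged the methyl group on O7 a spectator. The geometry was expected to stay tight, with both carbon-oxygen contacts partial bonds at the same moment. The forecaster argued that departure of O7 would leave C5 as an iminium-like end stabilised by the nitrogen lone pair. The forecaster assumed that the formyl group would make C6 a willing acceptor for the incoming oxygen. Even so, the forecaster judged the concerted migration of an alkoxy group to be costly, with no solvent to help a partly charge-separated transition state. The forecaster inferred a figure for the barrier from that cost.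

For the shape of the saddle point, the forecaster reasoned that the conjugation of the imine with the aldehyde in the reactant would roughly cancel against what the product offers. It reasoned that a step near thermoneutral should have a central transition state. The forecaster guessed a length for each of the two carbon-oxygen bonds and expected C5-O7 to be slightly shorter than C6-O7.

Turning to the calculation, the energies come next. Barriers are counted from the minimum at the reactant end of the path; unless something else is named they are given in electronic energy, in the gas phase, at ωB97M-V/def2-TZVP//B3LYP-D3(BJ)/def2-SVP. The step as a whole comes with a reaction energy of -2.2 kcal/mol in electronic energy between the minima at the two ends of the path at ωB97M-V/def2-TZVP//B3LYP-D3(BJ)/def2-SVP in the gas phase. For the climb itself, three methods can be set side by side. Keeping the structures of the saddle point and of the minima on both sides as B3LYP-D3(BJ)/def2-SVP gave them, the barrier in electronic energy above the minimum at the reactant end of the path in the gas phase is 62.6 kcal/mol at B3LYP-D3(BJ)/def2-SVP, 71.0 kcal/mol at M06-2X/def2-TZVP and 65.8 kcal/mol at ωB97M-V/def2-TZVP. On the height of the climb, the blind forecast of 40.0 kcal/mol for the barrier in electronic energy above the minimum at the reactant end of the path at ωB97M-V/def2-TZVP//B3LYP-D3(BJ)/def2-SVP in the gas phase was 25.8 kcal/mol too low.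

The geometry of the two carbon-oxygen bonds is the next question. The reactant has C5-O7 at 1.41 Å at the reactant end of the path. The optimised saddle point then has C5-O7 at 2.10 Å at the transition state. The forecast of 2.02 Å for C5-O7 was 0.08 Å too short, which counts as a hit. The product has C6-O7 at 1.41 Å at the product end of the path. The saddle point has C6-O7 at 2.10 Å at the transition state. The forecast of 2.12 Å for C6-O7 was 0.02 Å too long, which counts as a hit. C6-O7 at the transition state, 2.10 Å, and C5-O7, 2.10 Å, are about the same.

What remains is how far each bond has come at the saddle point. Here by bond order is meant the Wiberg bond order in the IAO basis, by charge the IAO charge, at B3LYP-D3(BJ)/def2-SVP. The two carbon-oxygen bonds show a bond order of 0.36 for C6-O7 at the transition state and a bond order of 0.41 for C5-O7. The two carbon-nitrogen bonds show a bond order of 1.44 for C6-N3 and a bond order of 1.48 for C5-N3. C6-O7 has covered 38% of the way to its product bond order, and C5-O7 has covered 57% of the way to its product bond order. The two forming and breaking bonds have made 47% of their change in bond order on average, and the calculation has a synchronicity of 0.80 at the transition state. The path has a single stage, and along the path C6-O7 lags behind C5-O7. On the position of the saddle point along the path, the blind forecast that the transition state would be central holds: the saddle point is central.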